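A: The bonds to make and break can be read off `c1coc([C@H:1]2[CH:7]=[CH:4][CH:3]=[CH:2]2)n1>>c1coc([C:1]2=[CH:7][CH:4]=[CH:3][CH2:2]2)n1`: H1-C1 breaks and H1-C2 forms.

B: Where do C1 and C2 stand relative to each other?

A: They are neighbours in a five-membered carbon ring. On the reactant side C1 is the saturated ring carbon, and it carries H1 and the oxazole ring. From C1 the ring runs through C7, C4 and C3 to C2 and closes back on C1, with double bonds between C7 and C4 and between C3 and C2.

B: So H1 changes carbon within the ring, and C2 starts out doubly bonded. What becomes of the two double bonds?

A: C2 can hold H1 only by giving up its double bond. C3-C2 drops to a single bond, C4-C3 rises to a double bond, C7-C4 drops to a single bond, and C1-C7 rises to a double bond.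

B: Does any ring bond open, or any atom leave the ring?

A: None does. The ring keeps its five carbons, and H1 is the one atom that changes its neighbours.

B: And the oxazole ring?

A: It stays on C1, and none of its bonds is touched. On the product side C1 is doubly bonded to C7 and still carries the oxazole ring, while C2 is the saturated ring carbon with two hydrogens, the former H1 among them. The two double bonds now lie between C1 and C7 and between C4 and C3, so reactant and product are isomers with the same ring.

B: Then the whole step is one hydrogen and a reshuffled pair of double bonds.

A: Each number in a solvent rests on single points at the gas-phase geometries, in electronic energy at B3LYP-D3(BJ)/def2-SVP, and is set against the gas phase; the barrier is counted from the minimum at the reactant end of the path; up to 0.5 kcal/mol counts as about the same. In the calculation, the transfer of H1 from C1 to C2 has a barrier of 20.9 kcal/mol in the gas phase.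

B: The conductor-like model raises the barrier by 0.2 kcal/mol in acetonitrile and raises it by 0.1 kcal/mol in toluene: both count as about the same as in the gas phase.

A: SMD lowers the barrier by 0.3 kcal/mol in acetonitrile and lowers it by 0.4 kcal/mol in toluene: both count as about the same as in the gas phase.

B: For each solvent the two continuum models, the conductor-like one and SMD, give barriers within 0.5 kcal/mol of each other.

A: Charges are IAO charges.

B: The named atoms are H1 and the ring carbons C1, C2, C3, C4 and C7, and at them H1-C1 breaks, H1-C2 forms, C1-C7 and C4-C3 rise to double bonds, and C7-C4 and C3-C2 drop to single bonds.

A: Signs aside, the named atoms bear 0.22 e more charge at the transition state than at the reactant end of the path. In every 100 steps computed alike whose named atoms bear over 0.10 e more charge, signs aside, at the transition state, acetonitrile in the conductor-like model lowers the barrier in 64, raises it in 16 and leaves it about the same in 20: this step belongs to the 20 with about the same barrier; in SMD acetonitrile leaves this step's barrier about the same.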